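`C=[C:2](C)[CH:1](C)[C:4](O)(O)[NH2:6]`

The reactant gathers its heteroatoms on one carbon. C4 bears two hydroxyl groups and the amino group whose nitrogen is N6. The neighbouring C1 bears a methyl group and one hydrogen, and it is joined to C2. That carbon carries a second methyl group and a methylene end, held to it by a double bond. Neither C1 nor C2 carries a heteroatom in the reactant. The step as drawn is `C=[C:2](C)[CH:1](C)[C:4](O)(O)[NH2:6]>>C[CH:1]=[C:4](O)O.C=[C:2](C)[NH2:6]`. The reactant `C=[C:2](C)[CH:1](C)[C:4]([NH2:6])(O)O` gives two fragments: `C[CH:1]=[C:4](O)O`, with both hydroxyl groups on C4, and `C=[C:2](C)[NH2:6]`, with the amino group now on C2.

The drawing alone says which bonds are involved. C2-N6 forms. C1-C2 breaks and C4-N6 breaks, and C4-C1 rises to a double bond. The double bond of the methylene end stands on both sides of the arrow, and no hydrogen moves. The two methyl groups stay where they are, one on C1 and one on C2, and each fragment carries one carbon-carbon double bond as drawn. At the transition state the reacting atoms C1, C2, N6 and C4 form a ring of four atoms.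

From these structures one would expect a four-centre group transfer of the amino group. The forecaster reasoned that the two hydroxyl groups on C4 would push C4-N6 apart and would stabilise a developing positive charge on C4. It expected the nitrogen to take the electron pair. Loosening of C4-N6 should then be the natural first motion, and the nitrogen should find C2 only once that stretch had begun. The forecaster reasoned that C1-C2 would break once the nitrogen had begun to bind C2, since C1 would need the nascent double bond to C4 to receive its electrons. The forecaster concluded that the path would run in two stages, and it pictured a heterolytic stretch of C4-N6 followed by a coupled nitrogen capture and cleavage of C1-C2. The transition state should sit roughly midway, since the hydroxyl groups would lower the cost of the stretch while the later reorganisation would still demand considerable motion. The forecaster judged the barrier by comparison with dissociative four-centre shifts, and it reasoned that oxygen assistance would count in the estimate.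

What the calculation has to say needs two conventions. Energies are given in electronic energy at B3LYP-D3(BJ)/def2-SVP in the gas phase, unless something else is named, and a barrier is counted from the minimum at the reactant end of the path. By bond order is meant the Wiberg bond order in the IAO basis.

Along the path the atom to watch is N6, with its contacts to C2 and C4, and with C1-C2 beside them. 26% into the stretch of the path in which the bonds change, the electronic energy at B3LYP-D3(BJ)/def2-SVP in the gas phase stands at 65.6 kcal/mol above the minimum at the reactant end of the path; C2-N6 is 1.75 Å long (bond order 0.48), C1-C2 is 1.67 Å long (0.87), C4-N6 is 1.49 Å long (0.90).

How do the two nitrogen bonds stand relative to one another over the whole path? The blind forecast that C4-N6 would change before C2-N6 along the path does not hold: along the path C2-N6 changes before C4-N6. The bond between C1 and C2 comes into the same question. Along the path C2-N6 changes before C1-C2. All three bonds can be placed on one scale. C2-N6 is half changed at 31% of the stretch of the path in which the bonds change, C1-C2 is half changed at 52% of that stretch, and C4-N6 is half changed at 69% of that stretch. As for the shape of the path, the blind forecast that the path would run in two stages does not hold: the path runs in one stage.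

Where does the transition state lie? The transition state lies at 53% of the stretch of the path in which the bonds change. Regarding its character, the blind forecast that the transition state would be central holds: judged by how far the bond changes have come, the transition state is central. The new bond to nitrogen can be set beside the other two there. C2-N6 is further along than C1-C2 at the transition state, and at the transition state, C4-N6 is less advanced than C2-N6.

How high does this saddle point stand? The climb comes out as a barrier of 76.3 kcal/mol in electronic energy above the minimum at the reactant end of the path at B3LYP-D3(BJ)/def2-SVP in the gas phase. Beside it stands a barrier of 78.9 kcal/mol in electronic energy above the minimum at the reactant end of the path at ωB97M-V/def2-TZVP//B3LYP-D3(BJ)/def2-SVP in the gas phase. The blind forecast of 46.0 kcal/mol for the barrier in electronic energy above the minimum at the reactant end of the path at B3LYP-D3(BJ)/def2-SVP in the gas phase was 30.3 kcal/mol too low.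

Beyond the saddle point, the thing to look at is what remains of C1-C2 and C4-N6. 75% into the stretch of the path in which the bonds change, the electronic energy at B3LYP-D3(BJ)/def2-SVP in the gas phase stands at 68.9 kcal/mol above the minimum at the reactant end of the path; C2-N6 is 1.47 Å long (bond order 0.96), C1-C2 is 2.32 Å long (0.16), C4-N6 is 1.85 Å long (0.37). The point at 75% of that stretch is not the path's end: its energy stands 55.0 kcal/mol above the minimum at the product end of the path. The calculation gives a 13.9 kcal/mol reaction energy in electronic energy between the minima at the two ends of the path at B3LYP-D3(BJ)/def2-SVP in the gas phase.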